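Start at the reactant end, everything still as drawn on the left of `C[C:3](C)([C:2]#[CH:1])[O:8][S@@:9](=O)c1ccc([N+](=O)[O-])cc1>>C[C:3](C)=[C:2]=[CH:1][S@:9](=O)(c1ccc([N+](=O)[O-])cc1)=[O:8]`. As drawn, from left to right, this step is a [2,3] rearrangement of a propargyl sulfinate to an allenyl sulfone. On the left, C3 is a carbon with four neighbours: two methyl groups, C2 and O8. C2 is triply bonded to C1, and C1 is the terminal alkyne carbon with its one hydrogen. O8 links C3 to S9, and S9 carries a second oxygen and a benzene ring with a nitro group on it. C1 and S9 have no bond between them; the chain C2, C3, O8 is what connects them.

Now the right side. C1 is bonded to S9, and O8 is bonded to S9 alone. So C1-S9 forms and C3-O8 breaks. As drawn, C2-C3 rises to a double bond, C1-C2 goes from a triple to a double bond, and O8-S9 rises to a double bond, which leaves S9 with two doubly bonded oxygens, C1 and the ring. At the transition state the reacting atoms form a ring of five atoms: C1, C2, C3, O8 and S9.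

What stays open is how high the path goes, where its transition state lies, and how the two bonds share the work. For the numbers from here on: what follows is electronic energy at B3LYP-D3(BJ)/def2-SVP in the gas phase wherever nothing else is named, with each barrier counted from the minimum at the reactant end of the path. Bond orders are Wiberg bond orders in the IAO basis.

Take C1-S9 and C3-O8 as the bonds to watch: 3% into the stretch of the path in which the bonds change, the electronic energy at B3LYP-D3(BJ)/def2-SVP in the gas phase stands at 17.6 kcal/mol above the minimum at the reactant end of the path; C1-S9 is 2.66 Å long (bond order 0.05), C3-O8 is 1.52 Å long (0.84).

How high is the top of the path? The climb comes out as a barrier of 29.7 kcal/mol in electronic energy above the minimum at the reactant end of the path at B3LYP-D3(BJ)/def2-SVP in the gas phase. Beside it stands a barrier of 30.5 kcal/mol in electronic energy above the minimum at the reactant end of the path at ωB97M-V/def2-TZVP//B3LYP-D3(BJ)/def2-SVP in the gas phase.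

Where does the transition state lie? The transition state lies at 39% of the stretch of the path in which the bonds change. How far have the bonds come there? Early or late is judged here by the bond orders: on average the two forming and breaking bonds have come 45% of their way at the transition state (early under 40%, late over 60%), which makes it central; the place on the way, in per cent of the stretch, is a second measure. Which of C1-S9 and C3-O8 has come further at that point? At the transition state, C3-O8 is further along than C1-S9.

Do C1-S9 and C3-O8 change together or one after the other? Along the path C1-S9 lags behind C3-O8. C3-O8 is half changed at 35% of the stretch of the path in which the bonds change, and C1-S9 is half changed at 53% of that stretch. Along the path the bonds change in one stage.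

Past the transition state, back to C1-S9 and C3-O8: 76% into the stretch of the path in which the bonds change, the electronic energy at B3LYP-D3(BJ)/def2-SVP in the gas phase stands at 20.5 kcal/mol above the minimum at the reactant end of the path; C1-S9 is 2.06 Å long (bond order 0.56), C3-O8 is 2.29 Å long (0.11).

The path goes on beyond the point at 76% of that stretch: the energy there is still 22.0 kcal/mol above the minimum at the product end of the path. The calculation gives a reaction energy of -1.5 kcal/mol in electronic energy between the minima at the two ends of the path at B3LYP-D3(BJ)/def2-SVP in the gas phase. The def2-SVP basis is too small for the bonds of oxidised sulfur. This step's reaction energy is better taken from ωB97M-V/def2-TZVP, which on the same geometries gives -12.9 kcal/mol.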